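`C[C:4]([CH3:7])=[CH:6]/[CH:1]=[N:3]/C1CC1>>C[C:4](=[CH2:7])/[CH:6]=[CH:1]\[NH:3]C1CC1`

`C[C:4]([CH3:7])=[CH:6]/[CH:1]=[N:3]/c1cccc([N+](=O)[O-])c1>>C[C:4](=[CH2:7])/[CH:6]=[CH:1]\[NH:3]c1cccc([N+](=O)[O-])c1`

The two reactions shown share their class: either one, taken from left to right as drawn, is a [1,5] sigmatropic shift of hydrogen from a methyl group, cis to the imine carbon and facing the lone pair of nitrogen, to the nitrogen of a 1-azadiene, giving a dienamine.

The cyclopropyl member and the 3-nitrophenyl member share one chain of reacting atoms, N3, C1, C6, C4 and C7, and C4 also carries a methyl group. On the left-hand side of each reaction stands an imine, with a double bond between C1 and N3, a double bond between C4 and C6, and H7 on the methyl carbon C7. On the right-hand side stands a dienamine, with the former H7 on N3 and C7 as a terminal methylene carbon. In both members, H7-N3 forms and H7-C7 breaks. C7-C4 rises to a double bond, and C6-C1 rises to a double bond. C4-C6 drops to a single bond, and C1-N3 drops to a single bond. The one group that is changed is the group on N3: the cyclopropyl group in the cyclopropyl member, the 3-nitrophenyl group in the 3-nitrophenyl member. On both sides of each reaction it stands directly on N3, an atom whose bonds change, and it is attached through one ring carbon. On the left-hand side, N3 is the imine nitrogen; on the right-hand side, N3 bears the former H7 as well. The cyclopropyl group is a saturated ring of three carbons. The 3-nitrophenyl group is a benzene ring, and its nitro group stands on a ring carbon meta to the carbon attached to nitrogen, beyond the atoms whose bonds change.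

The four numbers rest on the structures optimised at B3LYP-D3(BJ)/def2-SVP; neither the kind of energy nor the medium changes: each number is an electronic reaction energy in the gas phase; which member has the lower, that is the more negative, reaction energy is said only for differences above 1.0 kcal/mol; a reaction energy is, for both members, the difference between the reactant and the product, each at its lowest located minimum, left-hand side subtracted from right-hand side.

The reaction energies at B3LYP-D3(BJ)/def2-SVP are 6.0 kcal/mol (the cyclopropyl member) and 2.0 kcal/mol (the 3-nitrophenyl member); the difference comes to 4.0 kcal/mol, and the lower value belongs to the 3-nitrophenyl member.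

At B3LYP-D3(BJ)/def2-TZVP, 6.5 kcal/mol is computed as the reaction energy of the cyclopropyl member, 2.3 kcal/mol as that of the 3-nitrophenyl member; the two differ by 4.2 kcal/mol, with the 3-nitrophenyl member the lower.

Subtracting the cyclopropyl member's reaction energy from the 3-nitrophenyl member's gives the energy of a formal exchange: the 3-nitrophenyl member's reaction forwards, the cyclopropyl member's backwards.

The cyclopropyl member's reaction energy shifts by +0.5 kcal/mol between B3LYP-D3(BJ)/def2-SVP and B3LYP-D3(BJ)/def2-TZVP; the 3-nitrophenyl member's shifts by +0.3 kcal/mol: the difference goes from -4.0 kcal/mol to -4.2 kcal/mol, a change of 0.2 kcal/mol.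

For this class the count runs over 57 pairs, which draw on 46 reactions: a reaction energy shifts by 0.3 kcal/mol in the median, a difference by 0.2 kcal/mol (sizes only); eight in ten differences change by 0.8 kcal/mol at most; for the 50 pairs that can be ranked at B3LYP-D3(BJ)/def2-SVP, the ranking at B3LYP-D3(BJ)/def2-TZVP is the same in 46, reversed in none and too close to call in 4; that count includes this pair.

On a further pair from this class, the difference at B3LYP-D3(BJ)/def2-TZVP can be put equal to the one at B3LYP-D3(BJ)/def2-SVP, a rule that is off by 0.8 kcal/mol or less eight times out of ten; in 46 of the 50 ranked pairs the lower member stays the same; the 0.2 kcal/mol of a difference compares with 0.3 kcal/mol for a reaction energy on its own: larger, though not double; the 0.8 kcal/mol reflects how the differences scatter, not how accurate either level is.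

For this pair the rule is off by 0.2 kcal/mol, a miss within the 0.8 kcal/mol that covers eight pairs in ten; and the 3-nitrophenyl member keeps the lower reaction energy from B3LYP-D3(BJ)/def2-SVP to B3LYP-D3(BJ)/def2-TZVP.

How often such an estimate holds was counted on some computed cases of the class; for further cases it may hold less often.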